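`COC(=O)[c:8]1oc(=O)[cH:7][cH:6][cH:9]1.OC[C:5]#[CH:2]`

C7-C5 and C8-C2 have to be made, and no bond has to be broken: you can read both off the reaction as drawn, `COC(=O)[c:8]1oc(=O)[cH:7][cH:6][cH:9]1.OC[C:5]#[CH:2]>>COC(=O)[C@@:8]12OC(=O)[C@@H:7]([CH:6]=[CH:9]1)[C:5](CO)=[CH:2]2`. As drawn, from left to right, this step is a Diels-Alder reaction of a 2-pyrone with an alkyne. What are the two molecules? The left one, `COC(=O)[c:8]1oc(=O)[cH:7][cH:6][cH:9]1`, is a six-membered ring of five carbons and one oxygen. The ring oxygen joins C8 to the ring carbonyl carbon, and that carbonyl carbon is bonded to C7. The remaining ring atoms form the chain C7, C6, C9, C8, with double bonds drawn in C7-C6 and C9-C8 and a single bond in C6-C9. What sits at the reacting atoms? C7 bears a hydrogen and the ring carbonyl carbon, while C8 bears the ring oxygen and a methyl ester group. C6 and C9 each carry one hydrogen. The right one, `OC[C:5]#[CH:2]`, is a terminal alkyne of three carbons: C2 bears a hydrogen, C5 bears a hydroxymethyl group, and the triple bond lies between them. Which end goes where? C5 meets C7, the ring carbon bonded to the carbonyl carbon, and C2 meets C8, the ring carbon that holds the ester group. What else has to change? C7-C6 drops to a single bond, C9-C8 drops to a single bond, C6-C9 rises to a double bond, and C5-C2 drops from a triple to a double bond. The product, `COC(=O)[C@@:8]12OC(=O)[C@@H:7]([CH:6]=[CH:9]1)[C:5](CO)=[CH:2]2`, has a new six-membered ring of six carbons, and the ring oxygen with its carbonyl group now forms a bridge between C8 and C7. C8 now bears the ester group, the ring oxygen, C9 and C2; C7 keeps its hydrogen, C5 its hydroxymethyl group and C2 its hydrogen. Both barriers count from the separated molecules, at B3LYP-D3(BJ)/def2-SVP in the gas phase, with geometries and harmonic frequencies of that level; in this class two molecules meet at the saddle point. Vibrations keep half a quantum each even at absolute zero: the zero-point energy; its change on the way to the saddle point goes into the barrier. This reaction's barrier: 17.0 kcal/mol in electronic energy, 17.7 kcal/mol with zero-point energy; the correction is +0.7 kcal/mol. 157 reactions of the class are counted: their median correction is +0.7 kcal/mol, and four of five run from +0.5 kcal/mol to +1.0 kcal/mol. Among these reactions a correction of +0.7 kcal/mol brought the electronic barrier to the one with zero-point energy, within a margin of 0.3 kcal/mol, in at least four cases in five. Here: 17.0 kcal/mol plus 0.7 kcal/mol makes 17.7 kcal/mol, against 17.7 kcal/mol computed: 0.0 kcal/mol apart, inside the margin.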